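The step as drawn is `C[N-:6][N+:9]#[C:3]c1ccc(C#N)cc1.N#CC[N:4]=[CH2:8]>>C[N:6]1[N:9]=[C:3](c2ccc(C#N)cc2)[N:4](CC#N)[CH2:8]1`. C3 carries a benzene ring with a cyano group in the para position, and it is triply bonded to N9, which bears a formal plus charge. N9 is joined to N6, which bears a formal minus charge and a methyl group. Partner A is `C[N-:6][N+:9]#[C:3]c1ccc(C#N)cc1`, which bears C3, N6 and N9, and partner B is `[CH2:8]=[N:4]CC#N`, which bears N4 and C8. In partner B, N4 carries a cyanomethyl group and is doubly bonded to C8, a methylene end.

As drawn, from left to right, this step is a 1,3-dipolar cycloaddition of a nitrile imine to an imine.

C3 and N6 are the ends of the three-atom chain in partner A, and N4 and C8 are the two atoms of the double bond in partner B. Two bonds form, C3-N4 and N6-C8. The product holds a ring of five atoms, in which C3-N9 is drawn double and N4-C8 single. What do the two new bonds look like at the saddle point?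

Take the lengths first. The optimised saddle point has lengths of 2.22 Å for C3-N4 and 2.35 Å for N6-C8 at the transition state. The path finishes with C3-N4 measuring 1.42 Å at the product end of the path and N6-C8 measuring 1.46 Å.

Lengths are one measure and bond orders another. By bond order is meant the Wiberg bond order in the IAO basis, by charge the IAO charge, at B3LYP-D3(BJ)/def2-SVP. How far has each new bond come? The bond order of C3-N4 at the transition state, 0.23, and that of N6-C8, 0.22, are about the same, and the two forming bonds have made 21% of their change in bond order on average at the transition state. Does one of them run further along than the other? C3-N4 and N6-C8 are about equally far along at the transition state.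

Where does the saddle point lie between the two ends of the path? The saddle point is early, and the path runs in one stage. And what of the bonds that the two partners bring with them? The calculation has C3-N9 with a bond order of 2.03 at the transition state, N4-C8 with a bond order of 1.72 and N6-N9 with a bond order of 1.45.

Which partner gives electrons as the two molecules meet? Partner A has given up 0.06 e of charge at the transition state, and partner B has taken up 0.06 e of charge at the transition state.

Energies enter from here on. Here the level is ωB97M-V/def2-TZVP//B3LYP-D3(BJ)/def2-SVP in the gas phase, energies are told in electronic energy and a barrier is measured from the separated molecules, save where something else is named. What does it cost to bend each partner into its shape at the saddle point? The electronic distortion energy of partner A at B3LYP-D3(BJ)/def2-SVP in the gas phase, 11.0 kcal/mol, is larger than that of partner B, 3.8 kcal/mol. Set against this cost is an electronic interaction energy of -19.7 kcal/mol between the two distorted partners at the transition state at B3LYP-D3(BJ)/def2-SVP in the gas phase.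

How high is the barrier of the step? The calculation gives a barrier of -0.6 kcal/mol in electronic energy above the separated molecules at ωB97M-V/def2-TZVP//B3LYP-D3(BJ)/def2-SVP in the gas phase. The same saddle point has a barrier of 6.5 kcal/mol in electronic energy above the complex of the two partners at ωB97M-V/def2-TZVP//B3LYP-D3(BJ)/def2-SVP in the gas phase. The minus sign means that the saddle point lies below the separated molecules, which first bind to a complex 7.1 kcal/mol below them.

Where does the step end? It closes with a reaction energy that comes to -66.9 kcal/mol in electronic energy between the separate, relaxed molecules of the two sides at ωB97M-V/def2-TZVP//B3LYP-D3(BJ)/def2-SVP in the gas phase.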